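`O=C1CC[N+:9](=[CH2:4])[N-:3]1.C1CC1[N:6]=[CH2:8]`

The ring in which the bonds change has five atoms at the saddle point, running from N3 through N9, C4, C8 and N6 back to N3, in the reaction drawn as `O=C1CC[N+:9](=[CH2:4])[N-:3]1.C1CC1[N:6]=[CH2:8]>>O=C1CC[N:9]2[CH2:4][CH2:8][N:6](C3CC3)[N:3]12`. In `[CH2:4]=[N+:9]1CCC(=O)[N-:3]1`, N3 and N9 are neighbours in a five-membered ring, and a carbonyl carbon of that ring stands next to N3. N9 bears the formal positive charge and a double bond to the methylene carbon C4, while N3 bears the formal negative charge. In `[CH2:8]=[N:6]C1CC1`, the methylene carbon C8 is double-bonded to N6, and N6 carries the cyclopropyl group. Two new bonds form, C4-C8 and N3-N6. C4-N9 drops to a single bond, and C8-N6 drops to a single bond. The step drawn here, read from left to right, is a 1,3-dipolar cycloaddition of an azomethine imine to an imine. This way round is computed here as a rival to the other one; whether partners of these two kinds take it in an experiment is not said here.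

The exo saddle point and the minima on both sides were optimised at B3LYP-D3(BJ)/def2-SVP, and each of the other levels taken up here is a single point on those geometries. Two questions are open for this one step. How high is the barrier at the level of the geometry, and what energy separates the two sides? And how far do these numbers differ at the other two levels?

The level is B3LYP-D3(BJ)/def2-SVP in the gas phase and the energies are given in electronic energy, unless something else is named; a barrier is counted from the separated molecules. The calculation puts the step at a 9.1 kcal/mol barrier in electronic energy above the separated molecules at B3LYP-D3(BJ)/def2-SVP in the gas phase. For the reaction as a whole it finds a -17.1 kcal/mol reaction energy in electronic energy between the separate, relaxed molecules of the two sides at B3LYP-D3(BJ)/def2-SVP in the gas phase.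

What, then, does B3LYP/def2-SVP give for this saddle point? The step now carries a 16.5 kcal/mol barrier in electronic energy above the separated molecules at B3LYP/def2-SVP//B3LYP-D3(BJ)/def2-SVP in the gas phase. The two sides of the reaction are separated by a -9.5 kcal/mol reaction energy in electronic energy between the separate, relaxed molecules of the two sides at B3LYP/def2-SVP//B3LYP-D3(BJ)/def2-SVP in the gas phase. Set against the level of the geometry, the barrier gives the shift directly: going from B3LYP-D3(BJ)/def2-SVP to B3LYP/def2-SVP//B3LYP-D3(BJ)/def2-SVP, in electronic energy in the gas phase, raises the barrier, counted from the separated molecules, by 7.4 kcal/mol.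

One level remains, ωB97X-D/def2-SVP. For the saddle point it yields an 11.2 kcal/mol barrier in electronic energy above the separated molecules at ωB97X-D/def2-SVP//B3LYP-D3(BJ)/def2-SVP in the gas phase. The reaction as drawn comes out with a -26.2 kcal/mol reaction energy in electronic energy between the separate, relaxed molecules of the two sides at ωB97X-D/def2-SVP//B3LYP-D3(BJ)/def2-SVP in the gas phase. The shift for this level is again taken against the level of the geometry: going from B3LYP-D3(BJ)/def2-SVP to ωB97X-D/def2-SVP//B3LYP-D3(BJ)/def2-SVP, in electronic energy in the gas phase, raises the barrier, counted from the separated molecules, by 2.1 kcal/mol.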